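In the reaction as drawn, `CC(=O)[C:6]1=[C:2](Cl)[C@H:9]2CC[C@@H:5]1[C:3]2=[O:1]>>CC(=O)[C:6]1=[CH:5]CC[CH:9]=[C:2]1Cl.[C-:3]#[O+:1]`, the groups nearest the reacting atoms are an acetyl group on C6 and a chlorine atom on C2. As drawn, from left to right, this step is a cheletropic loss of carbon monoxide from a cyclic ketone to a diene.

The ketone is bicyclic. Its carbonyl carbon C3, double-bonded to O1, forms a one-atom bridge between the bridgehead carbons C5 and C9, each of which carries one hydrogen. C5 is bonded to C6 and C9 to C2, and C2 and C6 are the two ends of the ring double bond. On the other side, two methylene groups link C5 and C9. C5, C6, C2, C9 and the two methylene carbons make up a six-membered ring, and C3 spans that ring from C5 to C9. The bonds to the chlorine atom and to the acetyl group stay in place in the drawing.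

Two bonds break: C9-C3 and C5-C3. No bond forms between atoms that were apart in the reactant; the remaining changes are changes of order along bonds already drawn. C9-C2 rises to a double bond, C6-C5 rises to a double bond, and C2-C6 drops to a single bond. C3-O1 rises to a triple bond, and C3 and O1 depart as carbon monoxide, with a formal negative charge on C3 and a formal positive charge on O1. The six-membered ring remains as a cyclohexadiene, and C5 and C9, stereocentres in the reactant, are now alkene carbons that each bear one hydrogen.

Geometries from B3LYP-D3(BJ)/def2-SVP; on them electronic energies in the gas phase, barriers from the reactant at its lowest located minimum. At M06-2X/def2-TZVP this step's barrier is 36.2 kcal/mol, at ωB97M-V/def2-TZVP 38.6 kcal/mol: a move by +2.4 kcal/mol. In its class, 378 steps computed alike, the same change comes to +2.4 kcal/mol in the median and to between +2.0 kcal/mol and +2.7 kcal/mol in eight of ten: this step lies inside that span. Add the class's median to a barrier at M06-2X/def2-TZVP: in eight of ten or more of these steps the sum lay within 0.4 kcal/mol of the barrier at ωB97M-V/def2-TZVP; on a next step of the class allow for as much. On this step itself 36.2 kcal/mol with the median added gives 38.6 kcal/mol, 0.0 kcal/mol from the 38.6 kcal/mol at ωB97M-V/def2-TZVP: within that allowance.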